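`C[n:7]1[n:1][n:4][c:8](-c2ccc(C(F)(F)F)o2)[n:5]1`

A methyl group sits on N7 and a furan ring sits on C8 in the reaction as drawn: `C[n:7]1[n:1][n:4][c:8](-c2ccc(C(F)(F)F)o2)[n:5]1>>C[N-:7][N+:5]#[C:8]c1ccc(C(F)(F)F)o1.[N:1]#[N:4]`. The step drawn here, read from left to right, is a loss of dinitrogen from a 2-substituted tetrazole to a nitrile imine.

The left side is one molecule, `C[n:7]1[n:1][n:4][c:8](-c2ccc(C(F)(F)F)o2)[n:5]1`, built on a five-membered ring of four nitrogens and one carbon. The ring runs N7, N1, N4, C8, N5 and closes from N5 back onto N7. The furan is joined to C8 through a ring carbon next to the furan oxygen, and the other carbon next to that oxygen carries the trifluoromethyl group. N1, N4 and N5 carry no substituent, and each is bonded to ring atoms alone. C8 has three neighbours: N4, N5 and the furan carbon. N7 also has three: the methyl carbon, N1 and N5.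

The right side holds two molecules. One is dinitrogen, `[N:1]#[N:4]`, made up of N1 and N4. The other is the nitrile imine, `C[N-:7][N+:5]#[C:8]c1ccc(C(F)(F)F)o1`, an open chain that runs from the methyl carbon through N7 and N5 to C8 and on to the furan.

Two bonds break: C8-N4 and N7-N1. Both triple bonds on the right, between N1 and N4 and between C8 and N5, join atoms that are already neighbours in the ring. In the nitrile imine, N7 carries a negative formal charge and N5 a positive one.

By reaction energy is meant the difference between the separate, relaxed molecules of the two sides; both levels are run on one set of geometries, from B3LYP-D3(BJ)/def2-SVP; all energies are electronic energies in the gas phase. This step's reaction energy reads 24.6 kcal/mol at B3LYP-D3(BJ)/def2-SVP and 17.5 kcal/mol at B3LYP-D3(BJ)/def2-TZVP; that is a shift of -7.1 kcal/mol. For this class (274 counted steps), the median shift is -7.1 kcal/mol, with eight of ten between -7.6 kcal/mol and -6.4 kcal/mol; this step, one of those counted, lies inside that span. As to a further step of the class, its reaction energy at B3LYP-D3(BJ)/def2-SVP less 7.1 kcal/mol stands for the one at B3LYP-D3(BJ)/def2-TZVP, give or take 0.7 kcal/mol, that span's farthest reach from its median; the margin tells how well the one level can stand in for the other in this class, not how accurate either is. On this step 24.6 kcal/mol less 7.1 kcal/mol gives 17.5 kcal/mol, which is the value computed at B3LYP-D3(BJ)/def2-TZVP to the tenth.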